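Question: for the reaction `[CH2:7]=[S+:4][O-:9].C[C:1](C)=[CH:8]c1cccnc1>>C[C:1]1(C)[CH2:7][S:4][O:9][C@H:8]1c1cccnc1`, which bonds change, and how high is the barrier of this step?

Two bonds have to be made, C7-C1 and O9-C8, and no bond breaks. C7-S4 drops to a single bond, and C1-C8 drops to a single bond. S4-O9 is drawn single on both sides.

Now the reactants. The three-atom partner `[CH2:7]=[S+:4][O-:9]` is a chain of C7, S4 and O9: C7 is a methylene end doubly bonded to S4, S4 carries a formal positive charge, and O9 at the other end carries a formal negative charge. The alkene `C[C:1](C)=[CH:8]c1cccnc1` has its double bond between C1 and C8. C1 bears two methyl groups. C8 bears one hydrogen and a six-membered ring with one nitrogen atom, joined through the ring carbon next but one to the ring nitrogen. The two ends of the chain go to different carbons: the methylene end C7 goes to C1, the carbon with the two methyl groups, and the oxygen end O9 goes to C8, the carbon with the nitrogen-bearing ring.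

The product `C[C:1]1(C)[CH2:7][S:4][O:9][C@H:8]1c1cccnc1` has a five-membered ring that runs C1, C7, S4, O9, C8 and back to C1. That ring holds one sulfur, one oxygen and three carbons. S4 and O9 carry no formal charge in it. C1 has its two methyl groups and no hydrogen, C7 remains a methylene, and C8 is a stereocentre as drawn, with its hydrogen and the nitrogen-bearing ring. None of the bonds of the nitrogen-bearing ring stand among those that change. C7-C1 and O9-C8 belong to the same step. At the transition state the reacting atoms form a ring of five atoms, and the shape is endo.

Energies are electronic, at B3LYP-D3(BJ)/def2-SVP; the barrier is counted from the complex of the two partners; each number in a solvent rests on single points at the gas-phase geometries and is set against the gas phase; 0.5 kcal/mol or less counts as about the same.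

The calculation gives this step a barrier of 18.4 kcal/mol in the gas phase.

The conductor-like model lowers the barrier by 1.0 kcal/mol in acetonitrile and lowers it by 0.5 kcal/mol in toluene: the second counts as about the same as in the gas phase.

SMD lowers the barrier by 1.6 kcal/mol in acetonitrile and lowers it by 0.9 kcal/mol in toluene.

The two continuum models part most for acetonitrile: SMD gives a barrier 0.6 kcal/mol lower than the conductor-like model.

Charges are IAO charges.

The labelled atoms as drawn are C7, S4 and O9 of the three-atom partner and C1 and C8 of the alkene: at them C7-C1 and O9-C8 form, C7-S4 and C1-C8 drop to single bonds, and S4-O9 stands between two of them, drawn single on both sides.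

At the transition state the labelled atoms bear 0.50 e less charge, signs aside, than at the reactant end of the path.

Take 100 steps computed alike whose labelled atoms bear over 0.10 e less charge, signs aside, at the transition state: acetonitrile in the conductor-like model lowers the barrier in 31 of them, leaves it about the same in 35 and raises it in 34; this step is among the 31 with the lower barrier; in SMD acetonitrile lowers this step's barrier. This step's gas-phase barrier is better taken from ωB97M-V/def2-TZVP, which on the same geometries gives 27.6 kcal/mol.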